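Start with the groups. In the furan `N#C[c:5]1[cH:1][cH:7]o[cH:3]1`, the ring oxygen sits between C7 and C3. C5, next to C3, carries the cyano group, while C1 and C7 carry only hydrogen. The alkene partner `C[C:2]([N+](=O)[O-])=[CH2:9]` has a methyl group and a nitro group on C2, and C9 is a plain methylene end.

Drawn out, the whole step is `N#C[c:5]1[cH:1][cH:7]o[cH:3]1.C[C:2]([N+](=O)[O-])=[CH2:9]>>C[C@:2]1([N+](=O)[O-])[C@H:3]2O[C@H:7]([CH:1]=[C:5]2C#N)[CH2:9]1`. Two bonds form: C7-C9 is a new bond and C3-C2 is a new bond. C9-C2 drops to a single bond. Inside the old furan ring, C1-C5 rises to a double bond, while C1-C7 and C3-C5 drop to single bonds. The product `C[C@@:2]1([N+](=O)[O-])[CH2:9][C@H:7]2[CH:1]=[C:5](C#N)[C@@H:3]1O2` keeps the oxygen as a bridge between C7 and C3, and C2 is now a ring carbon that still holds both the methyl and the nitro group.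

At the saddle point the reacting atoms form a ring of six atoms, and its shape is exo. The saddle point and the minima on both sides were optimised at B3LYP-D3(BJ)/def2-SVP; the other levels are single points on those structures.

What is open for a chemist who wants to quote a barrier? How high is the climb at the level that gave the structures? What does each of the other levels say for the same climb? How much energy does the reaction give back at each of them?

A word on conventions: unless something else is named, an energy here is an electronic energy at B3LYP-D3(BJ)/def2-SVP in the gas phase, and a barrier is counted from the separated molecules.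

For the climb to the saddle point, keeping the structures of the saddle point and of the minima on both sides as B3LYP-D3(BJ)/def2-SVP gave them, the barrier in electronic energy above the separated molecules in the gas phase is 16.8 kcal/mol at B3LYP-D3(BJ)/def2-SVP, 16.6 kcal/mol at M06-2X/6-31G(d) and 20.8 kcal/mol at M06-2X/def2-TZVP.

Next, the reaction energies. From the level of the geometries comes a reaction energy in electronic energy between the separate, relaxed molecules of the two sides at B3LYP-D3(BJ)/def2-SVP in the gas phase that comes to -10.6 kcal/mol. The single points with the first of the other levels yield a reaction energy in electronic energy between the separate, relaxed molecules of the two sides at M06-2X/6-31G(d)//B3LYP-D3(BJ)/def2-SVP in the gas phase that comes to -16.0 kcal/mol. The remaining level has a reaction energy in electronic energy between the separate, relaxed molecules of the two sides at M06-2X/def2-TZVP//B3LYP-D3(BJ)/def2-SVP in the gas phase that comes to -10.7 kcal/mol.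

Now the shifts in the barrier, in the same order of levels. Set against B3LYP-D3(BJ)/def2-SVP, M06-2X/6-31G(d)//B3LYP-D3(BJ)/def2-SVP moves the barrier, counted from the separated molecules, by 0.3 kcal/mol, which counts as about the same, both in electronic energy in the gas phase. Set against B3LYP-D3(BJ)/def2-SVP, M06-2X/def2-TZVP//B3LYP-D3(BJ)/def2-SVP raises the barrier, counted from the separated molecules, by 4.0 kcal/mol, both in electronic energy in the gas phase.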